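`C[Si](C)(C)C[N+:5]([C-:7](C)[CH:8]=[CH2:6])=[CH2:1]`

What does the group on N5 do to the barrier of the step `C[Si](C)(C)C[N+:5]([C-:7](C)[CH:8]=[CH2:6])=[CH2:1]>>C[Si](C)(C)C[N:5]1[C:7](C)=[CH:8][CH2:6][CH2:1]1`?

Let us read that drawing at the board. The reactant `[CH2:6]=[CH:8][C-:7](C)[N+:5](=[CH2:1])C[Si](C)(C)C` carries a formal plus charge on N5 and a formal minus charge on C7. N5 is doubly bonded to the methylene end C1, and C7 bears a methyl group and the vinyl unit made of C8 and C6. Reading across to the product, C1-C6 forms, N5-C1 drops to a single bond, C7-C8 rises to a double bond, and C8-C6 drops to a single bond. The product `CC1=CCCN1C[Si](C)(C)C` is a five-membered ring.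

Now the one change. Our second reactant, `[CH2:6]=[CH:8][C-:7](C)[N+:5](=[CH2:1])C(OC)OC`, has the same skeleton, with a dimethoxymethyl group on N5 where the first has its (trimethylsilyl)methyl group. In one member the carbon on N5 carries silicon; in the other it carries two oxygens. N5 gains no bond and loses none in the drawing, and it stands next to C1, one end of the new bond.

Three things are open for us. How far does the barrier move? Does the new bond C1-C6 stand at a different stage at the saddle point? And where does each step end?

Before we put any energy up, we fix our convention: unless something else is named, barriers are counted from the reactant at its lowest located minimum and given in electronic energy, in the gas phase, at ωB97M-V/def2-TZVP//B3LYP-D3(BJ)/def2-SVP. For the two structures we have drawn, going from the (trimethylsilyl)methyl member to the dimethoxymethyl member lowers the barrier in electronic energy above the reactant at its lowest located minimum at ωB97M-V/def2-TZVP//B3LYP-D3(BJ)/def2-SVP in the gas phase by 5.5 kcal/mol, from 11.3 kcal/mol to 5.8 kcal/mol.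

Now we look at the saddle points, and we need a vocabulary for them: the bond orders are of Wiberg's kind, in the IAO basis and the charges are IAO charges, at B3LYP-D3(BJ)/def2-SVP. On the place along the path, the transition state is early in both members. The group on N5 stands next to C1, and the bond to ask about is C1-C6. How far has it come in each member, and what charge do C1 and C6 carry at that point? The two members are about the same in the share of its change in bond order that C1-C6 has made, the charge on C1 and the charge on C6, all at the transition state.

We leave that finding on the board as it stands and walk to the end of the path. Where does each ring closure land? In the calculation, the reaction energy in electronic energy between the reactant and the product, each at its lowest located minimum at ωB97M-V/def2-TZVP//B3LYP-D3(BJ)/def2-SVP in the gas phase for the (trimethylsilyl)methyl member, -43.5 kcal/mol, is higher than that for the dimethoxymethyl member, -53.4 kcal/mol.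

A last pair of numbers goes on the board, next to our opening pair: the barrier in electronic energy above the reactant at its lowest located minimum at B3LYP-D3(BJ)/def2-SVP in the gas phase for the dimethoxymethyl member, 8.0 kcal/mol, is lower than that for the (trimethylsilyl)methyl member, 12.9 kcal/mol.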